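`C/[C:2]([N:9]=[C:7]=N)=[C:3](/C)O`

The bonds that change lie in a ring of four atoms: C3, C2, N9 and C7. In the reactant `C/[C:2]([N:9]=[C:7]=N)=[C:3](/C)O` three of the four links of this ring are already present. C3 is joined to C2 by the drawn double bond, C2 carries N9, and N9 is joined to C7 by a double bond. C7 is the middle carbon of the cumulated unit and holds a second double bond to the terminal nitrogen with its hydrogen. C3 bears a methyl group and the hydroxyl group, and C2 bears the other methyl group. The fourth link is missing in the reactant and present in the product `[H]/N=[C:7]1/[N:9]=[C:2](C)[C:3]1(C)O`.

Read off the drawn structures, the step is this. C3-C7 forms and closes the four-membered ring. C3-C2 drops to a single bond. C2-N9 rises to a double bond. N9-C7 drops to a single bond. The double bond from C7 to the outer nitrogen stays as drawn and ends up outside the ring, while C3 becomes a carbon with four single bonds, still holding its methyl and hydroxyl groups. The whole change is `C/[C:2]([N:9]=[C:7]=N)=[C:3](/C)O>>[H]/N=[C:7]1/[N:9]=[C:2](C)[C:3]1(C)O`.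

Several things are open. How many stages does the path have? Where on it does the transition state lie? How long is C3-C7 there, and how high is the energy? How far has the ring closure come on the product side of the summit?

Two conventions are needed for what comes next. For the energies, barriers are counted from the minimum at the reactant end of the path; unless something else is named they are given in electronic energy, in the gas phase, at B3LYP-D3(BJ)/def2-SVP. For the bonds, bond orders are Wiberg bond orders in the IAO basis.

On the number of stages, the calculation gives that the path runs in one stage. The one bond that is new in the drawing is C3-C7. Its length and bond order are the quantities to look at along the way.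

The place to look at is the summit, with the distance between the two carbon atoms of the closing bond. The calculation gives that at 35% of the stretch of the path in which the bonds change the electronic energy at B3LYP-D3(BJ)/def2-SVP in the gas phase is 39.5 kcal/mol above the minimum at the reactant end of the path, with C3-C7 at 2.06 Å (bond order 0.42). For the climb of this step the calculation gives a barrier of 39.5 kcal/mol in electronic energy above the minimum at the reactant end of the path at B3LYP-D3(BJ)/def2-SVP in the gas phase. Beside it, the second calculation gives a barrier of 35.4 kcal/mol in electronic energy above the minimum at the reactant end of the path at ωB97M-V/def2-TZVP//B3LYP-D3(BJ)/def2-SVP in the gas phase.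

What remains to be looked at is the product side of the summit, again through the distance between C3 and C7 and its bond order. According to the calculation, at 77% of the stretch of the path in which the bonds change the electronic energy at B3LYP-D3(BJ)/def2-SVP in the gas phase is 27.9 kcal/mol above the minimum at the reactant end of the path, with C3-C7 at 1.70 Å (bond order 0.80).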